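Problem. Butadiene and a propargylic alcohol react as `C=C[CH:6]=[CH2:4].C#[C:3][CH:1](C)[OH:8]>>C[CH:1]=[O:8].C#[C:3][CH:6](C=C)[CH3:4]`, giving acetaldehyde and an enyne. How high is the barrier, and what are the four distances H8-C4, C3-C6, O8-H8 and C1-C3 at the transition state? The convention for the answer comes next. The saddle point and the energies are the RGD1 data set's: electronic energies at B3LYP-D3/TZVP in the gas phase, each side as the set optimised it, each molecule on its own. The set assigned the saddle point to this reaction with a trained classifier and reports no path followed from it at a DFT level. Bond orders (Wiberg, IAO basis) and IAO charges are ours, at B3LYP-D3(BJ)/def2-SVP on the set's geometries.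

Solution. Read the drawn structures. In the alcohol `C#[C:3][CH:1](C)[OH:8]`, C1 carries the hydroxyl group, a methyl group and the alkynyl carbon C3. In the diene `C=C[CH:6]=[CH2:4]`, C4 is a terminal methylene and C6 is its neighbour. In the products the former H8 sits on C4 and C3 sits on C6, so H8-C4 forms and C3-C6 forms. O8-H8 breaks and C1-C3 breaks. C1-O8 rises to a double bond, and C6-C4 drops to a single bond. The reacting atoms H8, C4, C6, C3, C1 and O8 close a ring of six atoms at the transition state.

How long are the four changing bonds in that ring? The optimised saddle point has H8-C4 at 1.26 Å and C3-C6 at 1.91 Å and O8-H8 at 1.32 Å and C1-C3 at 1.64 Å at the transition state.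

How far has each bond come? For the hydrogen transfer, O8-H8 has made 60% of its change in bond order, and H8-C4 has made 57% of its change in bond order. For the alkynyl transfer, C3-C6 has made 49% of its change in bond order, and C1-C3 has made 24% of its change in bond order. On the two breaking bonds, at the transition state, O8-H8 is further along than C1-C3.

Where does the transition state stand overall? By the computed bond orders, this is a central transition state, with a synchronicity of 0.83 at the transition state.

How high is the climb? The calculation gives a barrier above the separate reactants that comes to 54.8 kcal/mol. What does the product side look like? The two products stand at a reaction energy of -11.7 kcal/mol. The way back has a reverse barrier of 66.5 kcal/mol above the separate products.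

The answer: a barrier of 54.8 kcal/mol above the separate reactants at B3LYP-D3/TZVP; H8-C4 at 1.26 Å and C3-C6 at 1.91 Å and O8-H8 at 1.32 Å and C1-C3 at 1.64 Å at the transition state. A second calculation, at the more reliable ωB97M-V/def2-TZVP//B3LYP-D3(BJ)/def2-SVP and with each molecule at its lowest located minimum, gives this step a forward barrier of 62.6 kcal/mol.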